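At the reactant end of the path the ammonium ylide has all its drawn bonds in place: `C[N+:7](C)([CH2:6][CH3:8])[CH-:4][c:9]1ccc(Br)cc1`. N7 carries the positive charge and four carbon groups: two methyl groups, an ethyl group joined through C6, and C4. C4 carries the negative charge and one hydrogen, and it is bonded to C9 of a six-membered ring with bromine on the carbon opposite C9. Inside the ethyl group, C6 is the methylene end on N7 and C8 is the methyl end, and H8 is one of the three hydrogens on C8.

The step as drawn runs `C[N+:7](C)([CH2:6][CH3:8])[CH-:4][c:9]1ccc(Br)cc1>>[CH2:8]=[CH2:6].C[N:7](C)[CH2:4][c:9]1ccc(Br)cc1`. As drawn, from left to right, this step is an alpha',beta elimination of a free ammonium ylide over five centres, the ylide carbon taking the beta hydrogen, giving an alkene and a tertiary amine.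

Reading the two sides against each other, H8-C8 breaks, H8-C4 forms and C6-N7 breaks. C8-C6 rises to a double bond, and that pair of carbons leaves as the alkene `[CH2:8]=[CH2:6]`. N7 stays on C4, and the tertiary amine `C[N:7](C)[CH2:4][c:9]1ccc(Br)cc1` carries the former H8 on C4, next to its ring. The atoms involved make a chain: C4 is joined to N7, N7 to C6, C6 to C8 and C8 to H8. H8 has to reach C4 at the other end of that chain. What stands open is the height of the climb, the place of the transition state along the path and the order of the bond changes.

A word on the footing: barriers are counted from the minimum at the reactant end of the path; unless something else is named they are given in electronic energy, in the gas phase, at B3LYP-D3(BJ)/def2-SVP. By bond order is meant the Wiberg bond order in the IAO basis, by charge the IAO charge.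

The atoms to watch are H8, between C8 and C4, and the pair C6 and N7. The calculation finds that at 26% of the stretch of the path in which the bonds change the electronic energy at B3LYP-D3(BJ)/def2-SVP in the gas phase is 7.6 kcal/mol above the minimum at the reactant end of the path, with H8-C4 at 2.06 Å (bond order 0.08), H8-C8 at 1.13 Å (0.85), C6-N7 at 1.93 Å (0.55).

Where does the transition state lie? The transition state comes at 55% of the stretch of the path in which the bonds change. The climb to it comes out as a barrier of 9.2 kcal/mol in electronic energy above the minimum at the reactant end of the path at B3LYP-D3(BJ)/def2-SVP in the gas phase. Beside it stands a barrier of 19.0 kcal/mol in electronic energy above the minimum at the reactant end of the path at ωB97M-V/def2-TZVP//B3LYP-D3(BJ)/def2-SVP in the gas phase. How far have the bonds come there? Judged by how far the bond changes have come at the transition state, 40% on average (under 40% early, over 60% late), the transition state is central; the per cent of the stretch says where it lies on the way, which is another measure.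

Do C6-N7, H8-C8 and H8-C4 change one after the other, or as one? Along the path H8-C4 lags behind C6-N7, and along the path H8-C8 lags behind C6-N7. Along the path H8-C8 and H8-C4 change together. In figures, C6-N7 is half changed at 36% of the stretch of the path in which the bonds change, H8-C8 is half changed at 62% of that stretch, and H8-C4 is half changed at 63% of that stretch. The path runs in one stage.

Now back to H8, with C4 and C8 on either side, and to N7. In the computed path, at 75% of the stretch of the path in which the bonds change the electronic energy at B3LYP-D3(BJ)/def2-SVP in the gas phase is 5.7 kcal/mol below the minimum at the reactant end of the path, with H8-C4 at 1.14 Å (bond order 0.79), H8-C8 at 1.76 Å (0.12), C6-N7 at 2.32 Å (0.14). At 75% of that stretch the path is not yet at its end: the energy there lies 24.8 kcal/mol above the minimum at the product end of the path. The calculation gives a reaction energy of -30.5 kcal/mol in electronic energy between the minima at the two ends of the path at B3LYP-D3(BJ)/def2-SVP in the gas phase.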